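`N#Cc1ccc([C:6](=[CH2:3])[N-:1][N+:2]#[C:7]c2ccccc2)cc1>>N#Cc1ccc([C:6]2=[N:1][N:2]=[C:7](c3ccccc3)[CH2:3]2)cc1` is the 4-cyanophenyl member, and `FC(F)[C:6](=[CH2:3])[N-:1][N+:2]#[C:7]c1ccccc1>>FC(F)[C:6]1=[N:1][N:2]=[C:7](c2ccccc2)[CH2:3]1` is the difluoromethyl member.

As drawn, from left to right, either reaction is a 1,5-electrocyclisation of an N-vinyl nitrile imine.

Both reactants share one chain: a methylene carbon, C3, is doubly bonded to C6, C6 is singly bonded to N1, N1 is singly bonded to N2, and N2 is triply bonded to C7, which bears a phenyl ring. N1 carries the formal negative charge and N2 the formal positive charge. In both reactions C7-C3 forms, joining the two ends of the chain, and no bond breaks. The drawn bonds along the chain shift as well: N1-C6 rises to a double bond, C6-C3 drops to a single bond, and C7-N2, triple in the reactant, is drawn double in the product. The two nitrogens stay joined by a single bond. The one changed group sits on C6. In the 4-cyanophenyl member it is a benzene ring with a cyano group para to the bond to C6; in the difluoromethyl member it is a carbon bearing two fluorines and one hydrogen. C6 is an end of N1-C6 and of C6-C3, and it stands next to C3, an end of the new bond, while being no end of that bond itself. In the products the group remains on C6 and the phenyl ring on C7. Each product is neutral as drawn, with a ring of five atoms: two adjacent nitrogens and three carbons, one of these a methylene carbon.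

The level and the medium stay the same throughout: B3LYP-D3(BJ)/def2-SVP, in the gas phase; the geometries come from B3LYP-D3(BJ)/def2-SVP for both kinds of energy, the harmonic frequencies from the same level; the zero of both barriers is the reactant at its lowest located minimum; gaps of 1.0 kcal/mol or less are left uncalled; the free energies are for 298.15 K, each molecule taken as an ideal gas at 1 atm.

In electronic energy the barrier is 16.7 kcal/mol for the 4-cyanophenyl member and 18.2 kcal/mol for the difluoromethyl member: the two lie 1.5 kcal/mol apart, and the 4-cyanophenyl member has the lower barrier.

In free energy one finds a barrier of 17.8 kcal/mol for the 4-cyanophenyl member and of 18.8 kcal/mol for the difluoromethyl member: the two lie 1.0 kcal/mol apart, too close to call.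

Between electronic energy and free energy the two barriers move by +1.1 kcal/mol (the 4-cyanophenyl member) and +0.6 kcal/mol (the difluoromethyl member); the gap, the difluoromethyl member's barrier less the 4-cyanophenyl member's, goes from +1.5 kcal/mol to +1.0 kcal/mol: a move of 0.5 kcal/mol.

With 86 pairs of 59 reactions of this class counted, the median size of a barrier's move is 0.7 kcal/mol, that of a gap's move 0.4 kcal/mol; 0.6 kcal/mol or less holds for eight of ten gaps; where the gap is called in electronic energy, in 41 pairs, the order holds in free energy in 30, turns in none and is too close to call in 11; the count holds this pair too.

Should a further pair of this class come up, the estimate of the gap in free energy is the gap in electronic energy, to within 0.6 kcal/mol in eight cases of ten; a single barrier moves further, though by less than twice as much: 0.7 kcal/mol in the median against 0.4 kcal/mol; these numbers leave aside how near the harmonic treatment comes to the truth.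

With 0.5 kcal/mol, the move of this pair's gap lies within the 0.6 kcal/mol that eight of ten keep; the pair's order, called in electronic energy, comes too close to call in free energy.

How often such an estimate holds was counted on some computed cases of the class; for further cases it may hold less often.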